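Two bonds are at stake in `C[SiH2:9][C:4](c1ccccc1Cl)=[O:5]>>C[SiH2:9][O:5][C:4]c1ccccc1Cl`: Si9-O5 forms and Si9-C4 breaks. As drawn, from left to right, this step is a 1,2-shift of silicon from carbon to oxygen in an acylsilane.

Let us go through the two ends slowly, here on the board. In `C[SiH2:9][C:4](=[O:5])c1ccccc1Cl` the silicon, Si9, carries a methyl group and two hydrogens, and it is bonded to C4. C4 has a double bond to O5 and a single bond to a ring of six carbons, with a chlorine on the ring carbon next to the point of attachment. In `C[SiH2:9][O:5][C:4]c1ccccc1Cl` the silicon has O5 as its new neighbour, and C4 has two neighbours left, O5 and the ring. C4-O5 drops to a single bond. Our attention stays on three atoms: Si9, C4 and O5.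

What does it cost to reach the saddle point between these two structures? How high does that barrier stand at the level where we locate the geometries, and what becomes of the number when we change the basis set, or change the functional and the basis set in one go? And what energy separates the two ends of the step at each of these levels?

The saddle point and the minima on both sides are optimised at B3LYP-D3(BJ)/def2-SVP in the gas phase, and every other level we take up is a single point on those structures. For the energies, the level is B3LYP-D3(BJ)/def2-SVP in the gas phase, the energies are given in electronic energy and a barrier is counted from the reactant at its lowest located minimum, unless something else is named.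

We begin with the shifts. Two of the other levels keep the first part of the name and differ in the basis set. For the first of these, in electronic energy in the gas phase, the change from B3LYP-D3(BJ)/def2-SVP to B3LYP-D3(BJ)/6-31G(d)//B3LYP-D3(BJ)/def2-SVP lowers the barrier, counted from the reactant at its lowest located minimum, by 3.1 kcal/mol. For the second, in electronic energy in the gas phase, the change from B3LYP-D3(BJ)/def2-SVP to B3LYP-D3(BJ)/def2-TZVP//B3LYP-D3(BJ)/def2-SVP lowers the barrier, counted from the reactant at its lowest located minimum, by 4.5 kcal/mol. The third level differs in both parts of its name, and here in electronic energy in the gas phase, the change from B3LYP-D3(BJ)/def2-SVP to M06-2X/def2-TZVP//B3LYP-D3(BJ)/def2-SVP lowers the barrier, counted from the reactant at its lowest located minimum, by 7.2 kcal/mol.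

Now the barriers themselves, in the same order, beginning at the level of the geometries. We write the climb from the reactant to the saddle point as a barrier that comes to 36.1 kcal/mol above the reactant at its lowest located minimum, in electronic energy at B3LYP-D3(BJ)/def2-SVP in the gas phase. The first single point yields a barrier that comes to 33.0 kcal/mol above the reactant at its lowest located minimum, in electronic energy at B3LYP-D3(BJ)/6-31G(d)//B3LYP-D3(BJ)/def2-SVP in the gas phase. The second brings a barrier that comes to 31.6 kcal/mol above the reactant at its lowest located minimum, in electronic energy at B3LYP-D3(BJ)/def2-TZVP//B3LYP-D3(BJ)/def2-SVP in the gas phase. The third gives a barrier that comes to 28.9 kcal/mol above the reactant at its lowest located minimum, in electronic energy at M06-2X/def2-TZVP//B3LYP-D3(BJ)/def2-SVP in the gas phase.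

That leaves the far end of the path, the energy of `C[SiH2]O[C]c1ccccc1Cl` against `C[SiH2]C(=O)c1ccccc1Cl`, and we keep the order of the levels once more. The step carries a 33.3 kcal/mol reaction energy between the reactant and the product, each at its lowest located minimum, in electronic energy at B3LYP-D3(BJ)/def2-SVP in the gas phase. Next on the board comes a 31.3 kcal/mol reaction energy between the reactant and the product, each at its lowest located minimum, in electronic energy at B3LYP-D3(BJ)/6-31G(d)//B3LYP-D3(BJ)/def2-SVP in the gas phase. Then we write down a 28.6 kcal/mol reaction energy between the reactant and the product, each at its lowest located minimum, in electronic energy at B3LYP-D3(BJ)/def2-TZVP//B3LYP-D3(BJ)/def2-SVP in the gas phase. The third single point brings a 25.6 kcal/mol reaction energy between the reactant and the product, each at its lowest located minimum, in electronic energy at M06-2X/def2-TZVP//B3LYP-D3(BJ)/def2-SVP in the gas phase.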